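`N[C@@:5]12[C@H]3[C@@H:1]4[C@@H]([C@@H:2]41)[C@:9]32N`

I start with the ring in which the bonds change. At the saddle point the reacting atoms C1, C2, C5 and C9 form a ring of four atoms. I write the whole step down to keep the labels straight: `N[C@@:5]12[C@H]3[C@@H:1]4[C@@H]([C@@H:2]41)[C@:9]32N>>N[C:5]1=[CH:2][C@@H]2[C@@H:1]3[C@H]1[C@:9]23N`.

Now I read the reactant, `N[C@@:5]12[C@H]3[C@@H:1]4[C@@H]([C@@H:2]41)[C@:9]32N`. C5 carries an amino group. C9 carries the other amino group. C5 is bonded to C9 and to C2. C2 is bonded to C1. C1 and C9 have no bond between them.

Now the product, `N[C:5]1=[CH:2][C@@H]2[C@@H:1]3[C@H]1[C@:9]23N`. C9-C1 forms. C9-C5 breaks. C2-C1 breaks. C5-C2 rises to a double bond. So C9 changes its partner from C5 to C1, and C5 and C2 are left as the two ends of an alkene that bears an amino group on C5. I commit to that reading and move on.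

Next I need energies, and with them a convention. Here the level is B3LYP-D3(BJ)/def2-SVP in the gas phase and the energies are given in electronic energy, unless something else is named; a barrier is counted from the minimum at the reactant end of the path. Every other level is a single point on the structures optimised at this level, the saddle point and the minima on both sides.

What is open? How much does the barrier move when the dispersion term is taken away? How much does it move at the other level? How high is it at each of them?

I take the shifts before the barriers. For the dispersion term, at B3LYP-D3(BJ)/def2-SVP, in electronic energy, the D3(BJ) dispersion term moves the barrier, counted from the minimum at the reactant end of the path, by 0.6 kcal/mol, which counts as about the same. Then the change of level: set against B3LYP-D3(BJ)/def2-SVP, ωB97M-V/def2-TZVP//B3LYP-D3(BJ)/def2-SVP raises the barrier, counted from the minimum at the reactant end of the path, by 5.4 kcal/mol, both in electronic energy in the gas phase.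

Now the barriers themselves, one level after another. At the geometry's own level the calculation gives a barrier of 36.9 kcal/mol in electronic energy above the minimum at the reactant end of the path at B3LYP-D3(BJ)/def2-SVP in the gas phase. With the dispersion term left out, I note a barrier of 36.3 kcal/mol in electronic energy above the minimum at the reactant end of the path at B3LYP/def2-SVP//B3LYP-D3(BJ)/def2-SVP in the gas phase. The third level yields a barrier of 42.3 kcal/mol in electronic energy above the minimum at the reactant end of the path at ωB97M-V/def2-TZVP//B3LYP-D3(BJ)/def2-SVP in the gas phase.

The reaction energies get their own turn. The geometry's own level puts down a reaction energy of -42.0 kcal/mol in electronic energy between the minima at the two ends of the path at B3LYP-D3(BJ)/def2-SVP in the gas phase. Next comes a reaction energy of -42.0 kcal/mol in electronic energy between the minima at the two ends of the path at B3LYP/def2-SVP//B3LYP-D3(BJ)/def2-SVP in the gas phase. The last entry is a reaction energy of -38.6 kcal/mol in electronic energy between the minima at the two ends of the path at ωB97M-V/def2-TZVP//B3LYP-D3(BJ)/def2-SVP in the gas phase.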